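`C[Si](C)(C)C[C:4]1=[CH:2][C@H:7](C)[O:8]1>>C[Si](C)(C)C[C:4](/[CH:2]=[CH:7]/C)=[O:8]`

`C[C@H:7]1[CH:2]=[C:4]([N+](=O)[O-])[O:8]1>>C/[CH:7]=[CH:2]/[C:4]([N+](=O)[O-])=[O:8]`

The pair shown is made of two reactions of a single class: from left to right as drawn, a four-electron ring opening of a 2H-oxete each time.

Notes to self: the (trimethylsilyl)methyl member and the nitro member share the same core. Each left-hand side is a four-membered ring holding one oxygen. The ring atoms are C4, C2, C7 and O8, with a double bond between C4 and C2, and C7 is a stereocentre bearing a methyl group and a hydrogen. Each right-hand side is an open chain, running from that methyl group through C7 and C2 to C4, with O8 as a carbonyl oxygen on C4.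

Bonds, told once for both members: O8-C7 breaks, so the ring is gone. O8-C4 rises to a double bond. C2-C7 rises to a double bond, drawn trans, and C7 is no longer a stereocentre. C4-C2 drops to a single bond.

The one changed group is the one on C4, an atom whose bonds change, and it stays on C4 on both sides. In the (trimethylsilyl)methyl member, a methylene carbon is bonded to C4, with silicon one bond beyond it. In the nitro member, the nitro nitrogen is bonded to C4.

The level B3LYP-D3(BJ)/def2-SVP and electronic energy are common to the four reaction energies; the same structures, those optimised in the gas phase, are used in both media; a reaction energy is, for both members, the difference between the reactant and the product, each at its lowest located minimum, left-hand side subtracted from right-hand side; a difference of 1.0 kcal/mol or less is too close to call; above that, the lower reaction energy is the more negative or less positive one.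

The (trimethylsilyl)methyl member has a reaction energy of -28.2 kcal/mol in the gas phase, the nitro member one of -34.7 kcal/mol; the difference comes to 6.5 kcal/mol, and the lower value belongs to the nitro member.

Taken in a conductor-like polarizable continuum model of acetonitrile, the reaction energy is -30.3 kcal/mol in the (trimethylsilyl)methyl member's case and -34.8 kcal/mol in the nitro member's, so that the nitro member lies 4.5 kcal/mol lower.

Subtracting the (trimethylsilyl)methyl member's reaction energy from the nitro member's gives the energy of a formal exchange: the nitro member's reaction forwards, the (trimethylsilyl)methyl member's backwards.

From the gas phase to the conductor-like model of acetonitrile, -2.1 kcal/mol is the shift of the (trimethylsilyl)methyl member's reaction energy and -0.1 kcal/mol that of the nitro member's; the difference between the two changes by 2.0 kcal/mol, from -6.5 kcal/mol to -4.5 kcal/mol.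

For 368 pairs from 264 reactions of the class, 0.6 kcal/mol is the median size of a difference's change, 1.0 kcal/mol that of a reaction energy's shift; in eight pairs out of ten the change is 1.1 kcal/mol or less; 303 pairs can be ranked in the gas phase, and in the conductor-like model of acetonitrile the ranking is unchanged in 289, reversed in none and lost, as too close, in 14; this pair was itself counted.

Looking ahead to the next pair of this class, carry the difference in the gas phase over unchanged; eight times out of ten the difference in the conductor-like model of acetonitrile lies within 1.1 kcal/mol of that; the lower member stays the lower in 289 of 303 pairs that can be ranked; one reaction energy alone shifts by 1.0 kcal/mol in the median, more than the 0.6 kcal/mol of a difference but short of double; the 1.1 kcal/mol reflects how the differences scatter, not how accurate the continuum model is.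

This pair's own difference changes by 2.0 kcal/mol between the two settings, outside the rule's 1.1 kcal/mol; in the gas phase as in the conductor-like model of acetonitrile, the lower reaction energy belongs to the nitro member.

How often such an estimate holds was counted on some computed cases of the class; for further cases it may hold less often.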